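At the transition state of this step, which new bond is the shorter one?

The reaction as drawn: `OC[C@H]1O[C@H](OC[C:5]#[CH:4])C=CC1=O.[N:6](c1ccc(cc1)OC)=[N+:2]=[N-:8]>>OC[C@H]1O[C@@H](C=CC1=O)OC[c:5]1[n:8][n:2][n:6]([cH:4]1)-c1ccc(cc1)OC`

In kind, the step is a cycloaddition of an azide to a terminal alkyne that gives the 1,4-triazole.

Left side first. The substrate has a six-membered ring that holds one oxygen, a ketone and a carbon-carbon double bond, with a hydroxymethyl group on the ring carbon next to the ketone. The ring carbon next to the ring oxygen on the other side carries a second oxygen, which leads to a methylene. That methylene sits on C5. C5 is triple-bonded to C4, and C4 carries one hydrogen. In the anisyl azide, N6 sits on the benzene ring, opposite the methoxy group. N2 carries a formal plus charge and N8 a formal minus charge.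

Right side. C4-N6 and C5-N8 are new, and no drawn bond breaks. The product has a five-membered ring of three nitrogens and two carbons. The anisyl ring sits on N6, the hydrogen on C4 and the methylene on C5.

What is open? How long are C4-N6 and C5-N8 at the saddle point, and what are their bond orders? What do C4-C5, N6-N2 and N2-N8 look like in that same structure? Which partner gives up charge? How high is the barrier, and what is the energy balance of the whole step?

Note to self: bond orders (Wiberg) and charges stem from GFN2-xTB. Behind the coordinates and energies stands OrbMol v2, which is a neural network potential. The potential aims to copy ωB97M-V with def2-TZVPD. A small network taught on similar steps at the potential's target DFT level corrected geometries and energies alike.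

On the opening question, C4-N6 in the transition state, 2.14 Å, and C5-N8, 2.14 Å, are about the same. The product, for comparison, has C4-N6 of length 1.35 Å at the product end of the path and C5-N8 at 1.36 Å at the path's product end.

Now the bond orders of the new bonds. The saddle point has a bond order of 0.24 for C4-N6 at the saddle point and a bond order of 0.27 for C5-N8. Inside the partners, the same structure carries a bond order of 2.59 for C4-C5, a bond order of 1.43 for N6-N2 and a bond order of 2.07 for N2-N8.

Which partner gives up charge? The substrate has given up electron density at the transition state, and the anisyl azide has taken up electron density at the saddle point.

Now the energies. For the record: values are gas-phase electronic energy, counted from the complex of both partners.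

For this step the calculation returns a barrier of 24.9 kcal/mol. Just one starting conformer and arrangement of the partners was followed.

And the balance of the whole step? Here it comes out as a -67.7 kcal/mol reaction energy, from the first minimum to the last. Not drawn is a hydrogen bond at the start and at the transition state, from a hydroxyl hydrogen of the substrate to N6.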